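`[CH2:9]=[N+:3]=[N-:4].COc1ccc([C:5]#[CH:6])cc1>>COc1ccc([C:5]2=[CH:6][N:4]=[N:3][CH2:9]2)cc1`

`[CH2:9]=[N+:3]=[N-:4].CC(C)[C:5]#[CH:6]>>CC(C)[C:5]1=[CH:6][N:4]=[N:3][CH2:9]1`

The two reactions shown share their class: either one, taken from left to right as drawn, is a 1,3-dipolar cycloaddition of a diazo compound to an alkyne.

One group separates the two reactions: the 4-methoxyphenyl member carries a 4-methoxyphenyl group on C5, where the isopropyl member carries an isopropyl group. On the left-hand side of each reaction stand two molecules. One is the diazo compound, common to both members: a chain of the methylene carbon C9, the central nitrogen N3 with a formal positive charge, and the terminal nitrogen N4 with a formal negative charge. The other is a terminal alkyne, in which C5 bears the varied group and is triply bonded to C6, which bears a hydrogen. On the right-hand side of each reaction stands one molecule, a five-membered ring that runs C5, C6, N4, N3, C9 and back to C5. Two bonds stand there that the left-hand side lacks: C9-C5 and N4-C6 form. C5-C6 drops to a double bond, C9-N3 drops to a single bond, and the formal charges on N3 and N4 are gone. No bond between two atoms is lost. The varied group sits directly on C5, an atom whose bonds change, on both sides: on an alkyne carbon at the left and on a ring carbon at the right.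

Gas phase and electronic energy are common to the four reaction energies; structures are not part of the comparison: reactants and products are those optimised at B3LYP-D3(BJ)/def2-SVP for both levels; two reaction energies within 1.0 kcal/mol of each other are too close to call; otherwise the more negative one is named as the lower; both reaction energies are defined alike: the difference between the separate, relaxed molecules of the two sides, with the left-hand side subtracted. At B3LYP/def2-SVP the 4-methoxyphenyl member shows a reaction energy of -49.9 kcal/mol, the isopropyl member one of -48.7 kcal/mol, so that the 4-methoxyphenyl member lies 1.2 kcal/mol lower. Taken at B3LYP-D3(BJ)/def2-SVP, the reaction energy is -55.4 kcal/mol in the 4-methoxyphenyl member's case and -54.2 kcal/mol in the isopropyl member's; the 4-methoxyphenyl member's reaction energy is the lower of the two, by 1.2 kcal/mol. On paper, the isopropyl member's reaction forwards and the 4-methoxyphenyl member's backwards add up to an exchange, whose energy is the isopropyl member's reaction energy less the 4-methoxyphenyl member's. The 4-methoxyphenyl member's reaction energy shifts by -5.5 kcal/mol between B3LYP/def2-SVP and B3LYP-D3(BJ)/def2-SVP; the isopropyl member's shifts by -5.5 kcal/mol: the difference stays at +1.2 kcal/mol, the same to the tenth. The count for this class covers 329 pairs built from 315 reactions: this change of level shifts a reaction energy by 6.8 kcal/mol and the difference within a pair by 0.7 kcal/mol, median sizes; in eight pairs out of ten the difference changes by at most 1.7 kcal/mol; a lower member can be named at B3LYP/def2-SVP in 241 pairs: at B3LYP-D3(BJ)/def2-SVP the same member is lower in 218, the other in 5, and the call is too close in 18; this pair was itself counted. Given a further pair from this class, carry the difference at B3LYP/def2-SVP over unchanged; eight times out of ten the difference at B3LYP-D3(BJ)/def2-SVP lies within 1.7 kcal/mol of that; in 218 of the 241 ranked pairs the lower member stays the same; one reaction energy alone shifts by 6.8 kcal/mol in the median, at least double the 0.7 kcal/mol of a difference; the accuracy of either level is not what these counts test. In this pair the difference is the same to the tenth at both settings, within the rule's 1.7 kcal/mol; the ranking is the same both times: the 4-methoxyphenyl member lies lower at B3LYP/def2-SVP and at B3LYP-D3(BJ)/def2-SVP.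

How often such an estimate holds was counted on some computed cases of the class; for further cases it may hold less often.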